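Start with the groups on the reacting atoms in `C/[N:4]=[N+:5](\C)[N-:6]C.COC(=O)[CH:3]=[CH2:9]>>COC(=O)[C@@H:3]1[N:6](C)[N:5](C)[N:4](C)[CH2:9]1`. As drawn, from left to right, this step is a 1,3-dipolar cycloaddition of an azimine to an alkene. The azimine `C/[N:4]=[N+:5](\C)[N-:6]C` is a chain of three nitrogens, N4, N5 and N6, and each of them carries one methyl group. N5, the middle atom, bears the formal positive charge and N6 the formal negative charge; N4 is joined to N5 by a double bond, and N6 is joined to N5 by a single bond. The alkene `[CH2:9]=[CH:3]C(=O)OC` has two different ends: C3 carries one hydrogen and the methoxycarbonyl group, and C9 is a methylene end. Two bonds form: N4-C9 joins N4 to the methylene end, and N6-C3 joins N6 to the carbon with the ester group. C9-C3 drops to a single bond, N4-N5 drops to a single bond, and the formal charges on N5 and N6 are gone. The product `COC(=O)[C@H:3]1[CH2:9][N:4](C)[N:5](C)[N:6]1C` is a ring of five atoms with three neighbouring nitrogens, and C3 is drawn with one defined configuration. The transition state of this step is endo, and s-cis at the ester group. The zero of every barrier is the separated molecules; the barriers told here are electronic energies, all at B3LYP-D3(BJ)/def2-SVP; the structures are the gas-phase ones throughout, and a solvent model is laid on them in single-point calculations. For this step the calculation gives a barrier of 5.9 kcal/mol in the gas phase and of 7.5 kcal/mol in a conductor-like polarizable continuum model of toluene, a shift of +1.6 kcal/mol with the change of medium. Among the steps counted for the class, 203 in all, the same change of medium shifts the barrier by +2.3 kcal/mol in the median, and by +1.0 kcal/mol to +3.5 kcal/mol in eight of ten; this step is one of the counted; it lies within that span. If a further step of this class is in question, its barrier in the gas phase plus 2.3 kcal/mol stands for the one in the conductor-like model of toluene; the margin that goes with the estimate is 1.3 kcal/mol (so far does the span reach from its median); no error of a continuum model is in that margin, only the spread of the shift; more than half of the median shift is margin here (1.3 kcal/mol of 2.3 kcal/mol): the direction carries to a further step, the size much less so. On the present step 5.9 kcal/mol plus 2.3 kcal/mol comes out at 8.2 kcal/mol, and the calculation in the conductor-like model of toluene has 7.5 kcal/mol; the gap, 0.7 kcal/mol, lies inside the margin; the barrier in the gas phase, left as it is, lies 1.6 kcal/mol from the value computed in the conductor-like model of toluene.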